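The forecaster in this case worked from the structures, the list of bonds that change, the level of theory and the medium. It had no energy, no length, no bond order and no charge from the calculation. The step as drawn is `C/[N:8]=[C:7](\C)[C:2](N)=[C:6](C)C>>C[N:8]1[C:6](C)(C)[C:2](N)=[C:7]1C`. The open chain runs from N8 through C7 and C2 to C6. C2 carries the amino group, C7 and N8 carry one methyl each, and C6 carries two methyls. The new bond C6-N8 joins the two ends of the chain, so a four-membered ring of N8, C6, C2 and C7 closes. In the drawn structures C2-C6 and C7-N8 each drop to a single bond, and C2-C7 rises to a double bond.

The forecaster judged the step to be a thermal four-electron electrocyclic closure. It reasoned that closing a diene-like chain to a four-membered ring would be intrinsically costly. The chain would have to twist out of its conjugated plane, and the two ends would have to rotate in a conrotatory sense. The forecaster assumed that little stabilisation would be felt until those ends had come close to bonding distance. It argued that the amino group on C2 and the methyl on C7 would loosen the central bonding and make the rotation at the ends cheaper than in a plain hydrocarbon diene. It expected the barrier to sit somewhat below that of a hydrocarbon closure, owing to these substituents. It reasoned that the closed ring would lie uphill of the open chain, so it expected a transition state resembling the product, with the forming C6-N8 bond already fairly short. It concluded that the transition state would be late, and it guessed a figure for the barrier and one for the C6-N8 distance.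

Energies come first. The level is ωB97M-V/def2-TZVP//B3LYP-D3(BJ)/def2-SVP in the gas phase and the energies are given in electronic energy, unless something else is named; a barrier is counted from the minimum at the reactant end of the path. The calculation gives a barrier of 41.3 kcal/mol in electronic energy above the minimum at the reactant end of the path at ωB97M-V/def2-TZVP//B3LYP-D3(BJ)/def2-SVP in the gas phase. The blind forecast of 38.0 kcal/mol for the barrier in electronic energy above the minimum at the reactant end of the path at ωB97M-V/def2-TZVP//B3LYP-D3(BJ)/def2-SVP in the gas phase came out 3.3 kcal/mol too low. The optimised structure at the top of the climb has a single imaginary frequency of 335i cm-1. For the step as a whole, the energy between its two ends is a 9.8 kcal/mol reaction energy in electronic energy between the minima at the two ends of the path at ωB97M-V/def2-TZVP//B3LYP-D3(BJ)/def2-SVP in the gas phase.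

The geometry of the new bond is the next question. The optimised structures have C6-N8 at 2.10 Å at the transition state and C6-N8 at 1.52 Å at the product end of the path. The blind forecast of 2.02 Å for C6-N8 at the transition state came out 0.08 Å too short, which counts as a hit.

There remains the question of how far the bonds have come, and with it the electronic description. Bond orders are Wiberg bond orders in the IAO basis and charges are IAO charges, at B3LYP-D3(BJ)/def2-SVP. At the carbon end of the new bond, the calculation pairs C6 with a charge of -0.01 e at the reactant end of the path with C6 with a charge of 0.15 e at the transition state. At the nitrogen end, the pair is N8 with a charge of -0.28 e at the reactant end of the path and N8 with a charge of -0.30 e at the transition state. The new bond itself has a bond order of 0.50 for C6-N8. C6-N8 stands at 51% of its change in bond order. The three bonds of the chain carry a bond order of 1.20 for C2-C6, a bond order of 1.43 for C2-C7 and a bond order of 1.37 for C7-N8. Along the path the bonds change in one stage. The blind forecast that the transition state would be late does not hold: the transition state is central.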